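`C/C=C/[CH:4]=[CH:8]\[CH:1]=[C:9](\C(F)(F)F)[CH3:3]`

A: Start with the groups around the reacting atoms. C3 is a methyl carbon on C9, the trifluoromethyl group also sits on C9, and C4 carries a propenyl group. The reaction as drawn is `C/C=C/[CH:4]=[CH:8]\[CH:1]=[C:9](\C(F)(F)F)[CH3:3]>>C/C=C/[CH2:4]/[CH:8]=[CH:1]\[C:9](C(F)(F)F)=[CH2:3]`.

B: What kind of step is it?

A: As drawn, from left to right, this step is a [1,5]-sigmatropic hydrogen shift.

B: Which bonds change?

A: H3-C3 breaks and H3-C4 forms. C3-C9 rises to a double bond and C9-C1 drops to a single bond. C1-C8 rises to a double bond and C8-C4 drops to a single bond.

B: What would one expect from the structures alone?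

A: The forecaster reasoned that the product would lose part of the conjugation of the three double bonds. It reasoned that a terminal alkene would form as well. The forecaster concluded that both effects would make the product less stable and the step uphill. For the barrier, the forecaster reasoned that the migrating hydrogen would be shared between two carbons. It expected the pi system to be partly disrupted at that point. The forecaster expected the conjugation lost at the transition state to raise the barrier. It expected the trifluoromethyl group to do little to assist the transfer.

B: How high is the climb?

A: Energies are given in electronic energy at ωB97M-V/def2-TZVP//B3LYP-D3(BJ)/def2-SVP in the gas phase, unless something else is named, and a barrier is counted from the reactant at its lowest located minimum. The calculation gives a barrier of 45.1 kcal/mol in electronic energy above the reactant at its lowest located minimum at ωB97M-V/def2-TZVP//B3LYP-D3(BJ)/def2-SVP in the gas phase. The blind forecast of 34.0 kcal/mol for the barrier in electronic energy above the reactant at its lowest located minimum at ωB97M-V/def2-TZVP//B3LYP-D3(BJ)/def2-SVP in the gas phase lies 11.1 kcal/mol under the calculated value.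

B: And beyond the bare electronic energy?

A: Next comes a barrier of 42.0 kcal/mol in electronic energy with zero-point energy above the reactant at its lowest located minimum at ωB97M-V/def2-TZVP//B3LYP-D3(BJ)/def2-SVP in the gas phase. After that stands a barrier of 41.2 kcal/mol in enthalpy above the reactant at its lowest located minimum at ωB97M-V/def2-TZVP//B3LYP-D3(BJ)/def2-SVP in the gas phase. The harmonic treatment yields a barrier of 42.8 kcal/mol in free energy (harmonic, 1 atm) above the reactant at its lowest located minimum at ωB97M-V/def2-TZVP//B3LYP-D3(BJ)/def2-SVP in the gas phase.

B: What is the treatment of low modes after Grimme?

A: Each vibration's entropy is taken between that of a harmonic oscillator and that of a free rotor, the softer the vibration the closer to the rotor. In that treatment the calculation has a barrier of 42.8 kcal/mol in free energy (low modes after Grimme, 1 atm) above the reactant at its lowest located minimum at ωB97M-V/def2-TZVP//B3LYP-D3(BJ)/def2-SVP in the gas phase.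

B: And the standard state?

A: The harmonic case comes to a barrier of 42.8 kcal/mol in free energy (harmonic, 1 M) above the reactant at its lowest located minimum at ωB97M-V/def2-TZVP//B3LYP-D3(BJ)/def2-SVP in the gas phase. The low-mode case comes to a barrier of 42.8 kcal/mol in free energy (low modes after Grimme, 1 M) above the reactant at its lowest located minimum at ωB97M-V/def2-TZVP//B3LYP-D3(BJ)/def2-SVP in the gas phase.

B: From where else can the count start?

A: The path has its own end point, with a barrier of 39.9 kcal/mol in electronic energy above the minimum at the reactant end of the path at ωB97M-V/def2-TZVP//B3LYP-D3(BJ)/def2-SVP in the gas phase.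

B: Where does the step lead?

A: The path shows a 6.0 kcal/mol reaction energy in electronic energy between the minima at the two ends of the path at B3LYP-D3(BJ)/def2-SVP in the gas phase. The step has a 3.3 kcal/mol reaction energy in electronic energy between the minima at the two ends of the path at ωB97M-V/def2-TZVP//B3LYP-D3(BJ)/def2-SVP in the gas phase. The reaction ends with an 8.5 kcal/mol reaction energy in electronic energy between the separate, relaxed molecules of the two sides at ωB97M-V/def2-TZVP//B3LYP-D3(BJ)/def2-SVP in the gas phase. The blind forecast of 5.0 kcal/mol for the reaction energy in electronic energy between the separate, relaxed molecules of the two sides at ωB97M-V/def2-TZVP//B3LYP-D3(BJ)/def2-SVP in the gas phase lies 3.5 kcal/mol under the calculated value.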